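The reactant `[CH2:5]=[CH:13][CH2:11][O:3][c:8]1[cH:4][cH:1][cH:12][c:7](CO)[cH:10]1` is a benzene ring with two substituents. C8 bears the ether oxygen O3, and O3 is bonded to the methylene carbon C11 of an allyl group that continues through C13 to the terminal carbon C5. C7 bears a hydroxymethyl group. Between C8 and C7 lies C10, a ring carbon with one hydrogen. In the product `[CH2:11]=[CH:13][CH2:5][C@H:10]1[C:8](=[O:3])[CH:4]=[CH:1][CH:12]=[C:7]1CO` C10 is a saturated carbon joined to the allyl chain, C8 is a carbonyl carbon, and the ring is drawn as a cyclohexadienone. Reading the two structures against each other, C10-C5 forms and O3-C11 breaks. C8-O3 rises to a double bond and C11-C13 rises to a double bond, while C13-C5 drops to a single bond. The atoms O3, C8, C10, C5, C13 and C11 make up the reacting array, and the transition state studied has the chair shape.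

From these structures the forecaster reasoned that the electrons move round a closed loop, so that the path should run in one stage with no intermediate. It reasoned that the carbon-oxygen bond would be weakened by cationic character growing on the allyl unit, while C10 would be reluctant to pyramidalize. O3-C11 was therefore expected to change before C10-C5. The forecaster thought that the ring's cyclic conjugation has to be given up on the way to the dienone, and it concluded that the transition state would be central. For the height of the barrier the forecaster assumed the usual range for rearrangements of this type, and it expected the hydroxymethyl group next to C10 to add something to it.

Two conventions come before the numbers. For the energies, barriers are counted from the minimum at the reactant end of the path; unless something else is named they are given in electronic energy, in the gas phase, at B3LYP-D3(BJ)/def2-SVP. For the bonds, the bond orders are of Wiberg's kind, in the IAO basis.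

The path is followed from the reactant end, and the two things to watch are the distance between C10 and C5 and the link from O3 to C11. At the start of the stretch the atoms stand as follows: 1% into the stretch of the path in which the bonds change, the electronic energy at B3LYP-D3(BJ)/def2-SVP in the gas phase stands at 12.0 kcal/mol above the minimum at the reactant end of the path; C10-C5 is 2.62 Å long (bond order 0.04), O3-C11 is 1.48 Å long (0.89). The next place to look at is the top of the profile, with the same two contacts in view: 54% into that stretch the energy stands at 33.1 kcal/mol; C10-C5 is 2.20 Å long (bond order 0.37), O3-C11 is 2.11 Å long (0.30). Where does the saddle point lie? In the calculation, the transition state comes at 54% of the stretch of the path in which the bonds change. Of its place on the path, the blind forecast that the transition state would be central holds: judged by how far the bond changes have come, the transition state is central.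

Which of the two bonds changes when can be read from where each passes the middle of its own change. O3-C11 reaches half of its change at 40% of the stretch of the path in which the bonds change, whereas C10-C5 reaches half of its change at 61% of that stretch. As for the sequence, the blind forecast that O3-C11 would change before C10-C5 along the path holds: along the path O3-C11 changes before C10-C5. The forecast that the path would run in one stage holds: along the path the bonds change in one stage.

What remains is the height of the climb. The path's own level yields a barrier in electronic energy above the minimum at the reactant end of the path at B3LYP-D3(BJ)/def2-SVP in the gas phase that comes to 33.1 kcal/mol. A single-point energy on the same geometries gives a barrier in electronic energy above the minimum at the reactant end of the path at ωB97M-V/def2-TZVP//B3LYP-D3(BJ)/def2-SVP in the gas phase that comes to 38.9 kcal/mol. Concerning the height, the blind forecast of 34.0 kcal/mol for the barrier in electronic energy above the minimum at the reactant end of the path at B3LYP-D3(BJ)/def2-SVP in the gas phase lies 0.9 kcal/mol over the calculated value and counts as a hit.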